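One bond has to be made in `COC(=O)C[C:7]#[N+:9][N-:4][C:2](OC)=[O:6]>>COC(=O)C[c:7]1[n:9][n:4][c:2](OC)[o:6]1`, C7-O6, and none has to be broken outright; the other changes are changes of bond order along the same chain of atoms. The reactant is a single open-chain molecule that carries two formal charges. C7 is triple-bonded to N9, which carries the formal positive charge, and N9 is joined to N4, which carries the formal negative charge. N4 is bonded to C2, the carbonyl carbon of a methoxycarbonyl group: C2 bears a methoxy group and is double-bonded to the carbonyl oxygen, O6. C7 bears a methylene group, which is attached to a second methoxycarbonyl group. Three atoms, N9, N4 and C2, lie between C7 and O6 along the chain. O6 closes onto C7 and C7-O6 forms. In the same step C2-O6 drops to a single bond, N4-C2 rises to a double bond, and C7-N9 goes from a triple bond to a double bond. The neutral product holds a new five-membered ring of two carbons, two nitrogens and one oxygen. O6 now links C2 and C7.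

A card (a summary in numbers, counted over reactions of one class) of this reaction's class rests on 31 reactions that we have computed ourselves; each is, as drawn, a ring closure of an N-acyl nitrile imine to a 1,3,4-oxadiazole; without exception they start from a nitrile imine with a methoxycarbonyl group on the end nitrogen and a carbon group on the nitrile carbon. Electronic energies throughout, at ωB97M-V/def2-TZVP//B3LYP-D3(BJ)/def2-SVP in the gas phase; barriers are measured from the minimum at the reactant end of the path. From 6.4 kcal/mol to 7.9 kcal/mol run the middle eight tenths of the card's barriers; the median of all is 7.0 kcal/mol. With each member left out in turn, the median of the others misses its barrier by 0.6 kcal/mol on the mean and comes within two kcal/mol for 90% of them. Estimated from the other members alone, this reaction's barrier is 7.0 kcal/mol. This reaction's own calculation finds a barrier of 5.7 kcal/mol. Against the card's middle eight tenths this barrier lies under the span's lower end. By 1.3 kcal/mol the estimate is too high: a miss larger than the card's mean error, 0.6 kcal/mol. At the saddle point, C7-O6: between 2.17 Å and 2.24 Å in eight of ten of the card's reactions, 2.23 Å by the card's estimate, 2.25 Å in the calculation.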